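Question: for the step `CC(C)(C)[C:4]1=[C:1](C)[N:3](C)[C:2](=[O:7])[C:6]1=O>>CC(C)(C)[C:4](/[C:1](C)=[N:3]/C)=[C:6]=O.[C-:2]#[O+:7]`, which bonds change, where does the transition state lie, and how high is the barrier?

Answer: C2 carries the carbonyl oxygen O7 and sits between N3, which bears a methyl group, and C6, itself a carbonyl carbon. C1 next to N3 bears a second methyl group, and C4 next to C6 bears the tert-butyl group, with a double bond between C1 and C4. These five atoms make up a five-membered ring. The step drawn here, read from left to right, is a loss of carbon monoxide from a pyrrole-2,3-dione to an imidoylketene. C2 leaves with O7 as carbon monoxide, so two bonds break, N3-C2 and C2-C6. In the open chain N3-C1 rises to a double bond, C6-C4 rises to a double bond and C4-C1 drops to a single bond, while in the carbon monoxide C2-O7 rises to a triple bond.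

The forecaster reasoned that C2-C6 would be weak because it joined two carbonyl carbons. It expected the amide bond N3-C2 to be the stronger of the two. It expected C2-C6 to stretch first and N3-C2 to let go of C2 only afterward. The forecaster concluded that the path would run in two stages. The forecaster expected the loss of carbon monoxide to cost energy and to push the transition state toward the product side. It thought that the early rupture of the weak bond would keep the transition state from being extremely late, and it judged the transition state central. The forecaster argued that the cost of cleaving an amide bond would set the height of the barrier.

Throughout, the level is B3LYP-D3(BJ)/def2-SVP in the gas phase and the energies are given in electronic energy, unless something else is named; a barrier is counted from the minimum at the reactant end of the path. For the bonds, bond orders are Wiberg bond orders in the IAO basis. The bonds to watch are N3-C2 and C2-C6. In the calculation, 49% into the stretch of the path in which the bonds change, the electronic energy at B3LYP-D3(BJ)/def2-SVP in the gas phase stands at 52.4 kcal/mol above the minimum at the reactant end of the path; N3-C2 is 1.95 Å long (bond order 0.44), C2-C6 is 2.19 Å long (0.33).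

Where does the transition state lie? The transition state comes at 58% of the stretch of the path in which the bonds change. The blind forecast that the transition state would be central does not hold: judged by how far the bond changes have come at the transition state, 73% on average (under 40% early, over 60% late), the transition state is late; the per cent of the stretch says where it lies on the way, which is another measure.

How high is the barrier? The calculation puts it at a 50.4 kcal/mol barrier in electronic energy above the minimum at the reactant end of the path at ωB97M-V/def2-TZVP//B3LYP-D3(BJ)/def2-SVP in the gas phase. The path itself gives a 53.3 kcal/mol barrier in electronic energy above the minimum at the reactant end of the path at B3LYP-D3(BJ)/def2-SVP in the gas phase. The blind forecast of 42.0 kcal/mol for the barrier in electronic energy above the minimum at the reactant end of the path at B3LYP-D3(BJ)/def2-SVP in the gas phase came out 11.3 kcal/mol too low.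

In what order do N3-C2 and C2-C6 change? N3-C2 is half changed at 41% of the stretch of the path in which the bonds change, and C2-C6 is half changed at 42% of that stretch. The blind forecast that C2-C6 would change before N3-C2 along the path stays open: the calculation does not settle it.

What shape does the path have? The forecast that the path would run in two stages does not hold: the path runs in one stage.

The atoms to look at now are N3, C2 and C6. Along the computed path, 99% into the stretch of the path in which the bonds change, the electronic energy at B3LYP-D3(BJ)/def2-SVP in the gas phase stands at 47.3 kcal/mol above the minimum at the reactant end of the path; N3-C2 is 2.46 Å long (bond order 0.12), C2-C6 is 2.78 Å long (0.03). The point at 99% of that stretch is not the path's end: its energy stands 6.3 kcal/mol above the minimum at the product end of the path. The calculation gives a 41.0 kcal/mol reaction energy in electronic energy between the minima at the two ends of the path at B3LYP-D3(BJ)/def2-SVP in the gas phase. B3LYP-D3(BJ)/def2-SVP puts this step's reaction energy too high: on the same geometries ωB97M-V/def2-TZVP gives +31.4 kcal/mol.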